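Notes to self on `CC(C)[C:7]#[N+:5][O-:1].C/[CH:6]=[CH:9]/C=O>>CC(C)[C:7]1=[N:5][O:1][C@@H:6](C)[C@@H:9]1C=O`: the bonds to make are C7-C9 and O1-C6, and neither exists in the starting pair. No bond breaks outright. C7-N5 drops to a double bond, and C9-C6 drops to a single bond.

Now the atoms, read off the drawing. The left-hand molecule is a nitrile oxide: C7 carries the isopropyl group and is triple-bonded to N5, N5 bears a formal plus charge, and O1, attached to N5, bears a formal minus charge. The right-hand molecule is an aldehyde with a carbon-carbon double bond: C6 carries the methyl group, C9 carries the formyl group, and the two groups stand trans across C9-C6.

So the chain O1, N5, C7 offers three atoms and the alkene offers two, and linking the ends closes a ring. The drawing fixes which end goes where: O1 lands on the methyl-bearing carbon C6, and C7 lands on the formyl-bearing carbon C9. Going round the product gives C7, N5, O1, C6, C9, a ring of five atoms. The formal charges are gone there, and C7-N5 is the double bond of the ring. C6 and C9 are now stereocentres, each keeping one hydrogen. The formyl, methyl and isopropyl groups come through unchanged as drawn.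

Both new bonds belong to the same step. At the saddle point the formyl group's carbonyl is s-trans to the reacting C9-C6 double bond, and there the reacting atoms form a ring of five atoms.

How high is the barrier at this one saddle point?

No structure was relaxed in a solvent: each number there rests on single points at the gas-phase geometries and is set against the gas phase; energies are electronic, at B3LYP-D3(BJ)/def2-SVP, the barrier counted from the complex of the two partners; 0.5 kcal/mol or less counts as about the same.

The calculation gives a barrier of 14.3 kcal/mol in the gas phase for this step.

The conductor-like model leaves the barrier unchanged to the tenth of a kcal/mol in acetonitrile and leaves it unchanged to the tenth of a kcal/mol in toluene: both count as about the same as in the gas phase.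

SMD raises the barrier by 0.1 kcal/mol in acetonitrile and raises it by 0.5 kcal/mol in toluene: both count as about the same as in the gas phase.

The conductor-like model and SMD lie within 0.5 kcal/mol of each other in the barrier, for each solvent.

The charges are IAO charges.

The labelled atoms are O1, N5 and C7 of the left-hand molecule and C6 and C9 of the right-hand one: C7-C9 and O1-C6 are the new bonds, C7-N5 drops to a double bond, C9-C6 drops to a single bond, and N5-O1 is drawn single on both sides.

At the transition state the labelled atoms bear 0.11 e less charge, signs aside, than at the reactant end of the path.

In every 100 steps computed alike whose labelled atoms bear over 0.10 e less charge, signs aside, at the transition state, acetonitrile in the conductor-like model lowers the barrier in 31, raises it in 34 and leaves it about the same in 35: this step belongs to the 35 with about the same barrier; in SMD acetonitrile leaves this step's barrier about the same.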